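`N#C[C@@H:7]1[NH:9][C@@H:8]1[C:5]#[CH:3]`

C3-C7 is the new bond that forms and C8-C7 the bond that breaks in the step `N#C[C@@H:7]1[NH:9][C@@H:8]1[C:5]#[CH:3]>>N#C[C@H:7]1[CH:3]=[C:5]=[CH:8][NH:9]1`. Its class: steps of two public data sets, computed anew, in which bonds between the same elements form, break and change their order in the same pattern.

The reactant is an aziridine: a three-membered ring of the two carbons C7 and C8 and the nitrogen N9. N9 carries one hydrogen. Each ring carbon carries one hydrogen and one carbon substituent, and the drawing fixes the configuration at both. On C7 that substituent is a cyano group, drawn the same on both sides of the reaction. On C8 it is an ethynyl group, attached through C5 and ending in C3, which carries the terminal hydrogen. C5 bears no hydrogen, and a triple bond joins it to C3.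

As drawn, C7 parts from C8 and attaches to the terminal carbon of the ethynyl group. C8-C7 breaks, which opens the aziridine, and C3-C7 forms. In the same step C3-C5 drops to a double bond. N9 stays bonded to both C7 and C8, and every hydrogen stays on its atom.

The product `N#C[C@H:7]1[CH:3]=[C:5]=[CH:8][NH:9]1` is a five-membered ring of C7, C3, C5, C8 and N9, with an allene unit inside the ring: C5 carries no substituent and stands double-bonded to both C3 and C8. C3 now bears C7 beside its hydrogen. C8 bears its hydrogen and N9. C7 keeps its hydrogen and its cyano group, has C3 as its ring carbon neighbour and remains a drawn stereocentre.

Geometries from B3LYP-D3(BJ)/def2-SVP; on them electronic energies in the gas phase, barriers from the minimum at the reactant end of the path. Between M06-2X/def2-TZVP and ωB97M-V/def2-TZVP this step's barrier moves by -0.9 kcal/mol: from 78.4 kcal/mol to 77.5 kcal/mol. Over 32 steps of the class, computed alike, that change has a median of +1.2 kcal/mol; its middle eight tenths run from -1.4 kcal/mol to +1.7 kcal/mol: this step lies inside that span. A next step of this class computed alike: its barrier at M06-2X/def2-TZVP plus the class's median, give or take 2.6 kcal/mol, is what to expect at ωB97M-V/def2-TZVP: it held in eight of ten or more of these steps. On this step itself 78.4 kcal/mol with the median added gives 79.6 kcal/mol, 2.1 kcal/mol from the 77.5 kcal/mol at ωB97M-V/def2-TZVP: within that allowance; taken as it is, the barrier at M06-2X/def2-TZVP misses that at ωB97M-V/def2-TZVP by 0.9 kcal/mol; this step is one of the 32 steps counted.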